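I start with what is drawn. The reactant is `CC1=NCCO1`, with labels `CC1=NC[CH2:7][O:4]1`. It is a ring of five atoms. C7 is a ring methylene carbon. On one side it is bonded to the ring oxygen O4, on the other side to the second ring methylene carbon, which leads on to the nitrogen. O4 is bonded onward to the ring carbon that carries the methyl group and the double bond to nitrogen. C7 carries two hydrogens, H7a and H7b.

Now the products: `CC1=NC[C-:7]=[O+:4]1` and `[H][H]`. Both hydrogens leave the same carbon. C7-H7a breaks. C7-H7b breaks. H7a-H7b forms. The three reacting atoms C7, H7a and H7b make a ring of three atoms at the transition state. In the product drawing C7 has a formal negative charge and O4 a formal positive one, and C7-O4 rises to a double bond. The ring stays closed.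

What would one expect from that alone? The forecaster reasoned that two strong bonds from carbon to hydrogen have to be given up for one new bond between the hydrogens. It reasoned that the product, with a carbon left holding only two neighbours, would lie high above the reactant. The oxygen was expected to help by lending a lone pair to C7, and that help should be felt in part at the transition state. The barrier was still expected to be very costly. The forecaster argued that so costly a product should put the transition state late. The forecaster thought that the two hydrogens would differ in character, one leaving like a hydride and one like a proton. It guessed that H7a would be the hydride-like one, so that C7-H7a should change before H7a-H7b. A single crossing with continuous motion was expected, so the path should run in one stage.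

I need conventions before I walk the path. For the energies, energies are given in electronic energy at B3LYP-D3(BJ)/def2-SVP in the gas phase, unless something else is named, and a barrier is counted from the minimum at the reactant end of the path. For the bonds, the charges are IAO charges and the bond orders are of Wiberg's kind, in the IAO basis.

I enter the stretch and look at the triangle of C7, H7a and H7b, asking where each of its three sides stands. 26% into the stretch of the path in which the bonds change, the electronic energy at B3LYP-D3(BJ)/def2-SVP in the gas phase stands at 85.4 kcal/mol above the minimum at the reactant end of the path; H7a-H7b is 1.09 Å long (bond order 0.20), C7-H7a is 1.68 Å long (0.66), C7-H7b is 1.16 Å long (0.74).

Where is the top? The calculation says that the transition state comes at 40% of the stretch of the path in which the bonds change. At that top the calculation gives an 88.9 kcal/mol barrier in electronic energy above the minimum at the reactant end of the path at B3LYP-D3(BJ)/def2-SVP in the gas phase. On the same geometries it also gives a 91.9 kcal/mol barrier in electronic energy above the minimum at the reactant end of the path at ωB97M-V/def2-TZVP//B3LYP-D3(BJ)/def2-SVP in the gas phase. On the height: the blind forecast of 88.0 kcal/mol for the barrier in electronic energy above the minimum at the reactant end of the path at B3LYP-D3(BJ)/def2-SVP in the gas phase came out 0.9 kcal/mol too low, which counts as a hit. On the place of the top: the blind forecast that the transition state would be late does not hold: judged by how far the bond changes have come, the transition state is central.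

Next I ask about the sequence inside the triangle. For the two sides that involve H7b, at the transition state, C7-H7b and H7a-H7b are about equally far along. On the sequence: the blind forecast that C7-H7a would change before H7a-H7b along the path has the numbers leaning for it: they put C7-H7a ahead, though not by enough on every measure for a firm call.

I move on past the top, toward the product end. What I want to see is how the pair of hydrogens stands relative to C7 there. 77% into the stretch of the path in which the bonds change, the electronic energy at B3LYP-D3(BJ)/def2-SVP in the gas phase stands at 81.5 kcal/mol above the minimum at the reactant end of the path; H7a-H7b is 0.81 Å long (bond order 0.82), C7-H7a is 2.32 Å long (0.13), C7-H7b is 1.72 Å long (0.16).

One question is left, the number of stages. On that: the blind forecast that the path would run in one stage holds: the path runs in one stage.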